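Which bonds have to be made and which broken in `C[Se:4]c1ccncc1.FC(F)(F)[C:2](=[O:3])[O:6][OH:1]>>C[Se@@:4](c1ccncc1)=[O:1].FC(F)(F)[C:2]([OH:3])=[O:6]`? As drawn, from left to right, this step is an oxidation of a selenide to the selenoxide by a peracid. On the product side you find two new bonds, Se4-O1 and H1-O3, and two are gone, O1-H1 and O1-O6.

What are the molecules? On the left you have `C[Se]c1ccncc1`, the selenide, a methyl pyridyl selenide whose six-membered ring holds one nitrogen atom, opposite the ring carbon bonded to selenium. Beside it stands `O=C(OO)C(F)(F)F`, the peracid, which is trifluoroperacetic acid: a trifluoromethyl group on a carbonyl carbon, with a peroxy chain that ends in a hydrogen. On the right you have `C[Se@](=O)c1ccncc1`, the selenoxide, and `O=C(O)C(F)(F)F`, trifluoroacetic acid.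

Now follow the chain from the carbonyl carbon outward: C2 carries O6, O6 carries O1, and O1 carries H1. What becomes of the outer oxygen? O1 keeps neither of its partners from the left, and on the right it is drawn with a double bond to Se4. And the inner oxygen? O6 stays on C2 alone, and O6-C2 rises to a double bond. The carbonyl oxygen O3 is the one that ends up bearing the former H1, and C2-O3 drops to a single bond. You can see that the two oxygens on C2 have traded roles as drawn. Look at Se4 as well: it bears no stereo mark on the left, while on the right one configuration of the selenoxide is drawn.

Everything here is at B3LYP-D3(BJ)/def2-SVP in the gas phase, the geometries and harmonic frequencies too; the two reaction energies told here are taken between the separate, relaxed molecules of the two sides, as the product side's energy less the reactant side's; in this class two molecules become two others. This step has an electronic reaction energy of -26.0 kcal/mol; with zero-point energy it stands at -26.4 kcal/mol: a correction of -0.4 kcal/mol. Zero-point energy is what vibrations hold even at absolute zero: the correction is the product side's zero-point energy less the reactant side's. Taking every class together, over 2,071 computed steps in which two molecules become two others, none larger than 23 non-hydrogen atoms, the middle one of the corrections is +1.2 kcal/mol; four in five stay between -0.2 kcal/mol and +1.8 kcal/mol; so a step of no known class is estimated by its electronic reaction energy plus 1.2 kcal/mol, with 1.4 kcal/mol as the margin. A step run backwards has the opposite correction, though, so that estimate holds only for steps like those counted. In this one class 36 steps are counted: median correction -0.3 kcal/mol, four fifths of them between -0.5 kcal/mol and -0.1 kcal/mol; this step's own correction lies inside that range. The reaction energy with zero-point energy of a further step of this class is estimated by its electronic reaction energy less 0.3 kcal/mol, the margin being 0.2 kcal/mol, as far as that range reaches from the median; neither margin says how accurate a reaction energy is at this level: each measures the spread of the correction. This step by the coarser rule: -24.8 kcal/mol, against -26.4 kcal/mol from the calculation, a gap of 1.6 kcal/mol, outside that rule's margin of 1.4 kcal/mol. By the class's rule the estimate is -26.0 kcal/mol less 0.3 kcal/mol, or -26.3 kcal/mol: a gap of 0.1 kcal/mol to the computed -26.4 kcal/mol, inside that rule's margin of 0.2 kcal/mol; the nearer estimate is the class's.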